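Question: how high is the barrier for the fragmentation of `CN[C@H](C#N)CO` into `C=N` and `N=C=CCO`, and what does its transition state look like?

The forecaster could see the drawn structures, the list of bonds that change, and the level and medium that were asked for. It could see no energy, no distance and no bond order from the calculation. The labelled reaction is `OC[C@@H:8]([C:7]#[N:4])[NH:1][CH3:2]>>[NH:1]=[CH2:2].OC[CH:8]=[C:7]=[NH:4]`.

The structures themselves say this. H2 sits on the methyl carbon C2, which is bonded to the amine nitrogen N1. N1 is bonded to C8, the carbon that carries the cyano group and the hydroxymethyl group. C8 is bonded to C7, and C7 to the cyano nitrogen N4. In the step, N4-H2 forms, C2-H2 breaks and N1-C8 breaks. C2-N1 rises to a double bond, and C8-C7 rises to a double bond as well, while C7-N4 drops from a triple to a double bond. The atoms H2, C2, N1, C8, C7 and N4 close a ring of six atoms at the transition state. Two fragments leave it, an imine and a cumulated fragment that keeps the hydroxymethyl group.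

Now the forecast. The forecaster reasoned that the hydrogen would be costly to remove, mistaking the carbon it comes from for an unactivated one, though the nitrogen next to that carbon in fact weakens its C-H bonds. It thought that the cyano nitrogen should be a poor place to deliver a hydrogen, because the linear cyano group would have to bend to take it. The forecaster judged both fragments to be energetically demanding. It expected no conjugation from the hydroxymethyl group to the new cumulated unit. The forecaster concluded that the barrier should lie above those of oxygen-assisted relatives of this fragmentation. The forecaster argued that a step with such costly products should have a transition state that looks like the products. It therefore expected the methyl bond to hydrogen to be stretched past its normal length, and it expected the bond between the amine nitrogen and the stereogenic carbon to be largely broken.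

The geometry comes next. At the start the calculation gives a C2-H2 distance of 1.11 Å at the reactant end of the path and an N1-C8 distance of 1.46 Å. At the saddle point it gives 1.21 Å for N4-H2 and 1.50 Å for C2-H2 and 2.08 Å for N1-C8 at the transition state. The new bond to hydrogen ends at an N4-H2 distance of 1.03 Å at the product end of the path. As for the course of the reaction, the path runs in one stage.

How far have the bonds changed at that point? For what follows, charges are IAO charges and bond orders are Wiberg bond orders in the IAO basis, at B3LYP-D3(BJ)/def2-SVP. The calculation finds N4-H2 with a bond order of 0.55 at the transition state, C2-H2 with a bond order of 0.34 and N1-C8 with a bond order of 0.41. The bonds that stay in the ring appear as C2-N1 with a bond order of 1.50, C8-C7 with a bond order of 1.45 and C7-N4 with a bond order of 2.29. Averaged over the ring, the three forming and breaking bonds have made 62% of their change in bond order on average. The calculation also gives a synchronicity of 0.98 at the transition state. The migrating hydrogen carries 0.11 e on H2 at the reactant end of the path and 0.19 e on H2 at the transition state.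

The energies remain. By convention, what follows is electronic energy at ωB97M-V/def2-TZVP on geometries from B3LYP-D3(BJ)/def2-SVP in the gas phase wherever nothing else is named, with each barrier counted from the minimum at the reactant end of the path. The calculation gives a 71.6 kcal/mol barrier in electronic energy above the minimum at the reactant end of the path at ωB97M-V/def2-TZVP//B3LYP-D3(BJ)/def2-SVP in the gas phase. For the whole step it gives a reaction energy of 35.9 kcal/mol in electronic energy between the minima at the two ends of the path at ωB97M-V/def2-TZVP//B3LYP-D3(BJ)/def2-SVP in the gas phase.

The verdicts go guess by guess. On the height of the climb: the blind forecast of 52.0 kcal/mol for the barrier in electronic energy above the minimum at the reactant end of the path at ωB97M-V/def2-TZVP//B3LYP-D3(BJ)/def2-SVP in the gas phase came out 19.6 kcal/mol too low. On the place of the saddle point along the path: the blind forecast that the transition state would be late holds: the transition state is late. On the bond from the methyl carbon to hydrogen: the blind forecast of 1.38 Å for C2-H2 at the transition state came out 0.12 Å too short, which counts as a hit. On the bond from the amine nitrogen to the stereogenic carbon: the forecast of 2.05 Å for N1-C8 came out 0.03 Å too short, which counts as a hit.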